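Read off the drawing `Clc1ccc([C:8](=[CH2:3])[N-:9][N+:7]#[C:2]c2ccccc2)cc1>>Clc1ccc([C:8]2=[N:9][N:7]=[C:2](c3ccccc3)[CH2:3]2)cc1`, a phenyl ring sits on C2, and a phenyl ring with chlorine at its para position sits on C8. C3 is a terminal methylene carbon: it carries two hydrogens, and its one neighbour other than hydrogen is C8. N9 and N7 bear no group at all. N9 is bonded to C8 and N7, and N7 is bonded to N9 and C2.

As drawn, from left to right, this step is a 1,5-electrocyclisation of an N-vinyl nitrile imine.

What does the reactant look like along its chain? Starting at the methylene end, C3 is joined to C8 by a double bond, C8 to N9 by a single bond, N9 to N7 by a single bond, and N7 to C2 by a triple bond. The drawing puts a formal minus charge on N9 and a formal plus charge on N7, and the molecule as a whole is neutral. The chain has five atoms, and its two ends are C3 and C2.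

What does the product look like? The two ends of the chain are joined, so a ring closes. The product has a five-membered ring and no formal charges. Going round it, the members are C8, N9, N7, C2 and C3. C8 is double-bonded to N9 and still bears the chlorine-carrying aryl group. C2 is double-bonded to N7 and still bears its phenyl ring. C3 remains a methylene carbon, now placed between C2 and C8.

Which bonds change on the way? C2-C3 is the new bond. C8-C3 drops to a single bond. N9-C8 rises to a double bond. C2-N7 goes from a triple bond to a double bond as drawn. The two nitrogens stay joined to each other, and no atom enters or leaves: reactant and product are isomers.

In the calculation, a path was traced from the saddle point down to both ends, with the open chain at one end and the ring at the other. Where along that path does the saddle point stand, and where does that place this step among others of its class?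

How far a bond has come means the share that it has made of its change in Wiberg bond order between the path's two ends; energies are electronic, at B3LYP-D3(BJ)/def2-SVP, in the gas phase, counted from the minimum at the reactant end of the path. 16.0 kcal/mol up to the saddle point, -42.2 kcal/mol from end to end of the path. The saddle point has C2-C3 at 2.42 Å (bond order 0.31). The forming bond has come 26% of its way at the saddle point; the 104 steps of its class computed alike show a median of 26%, eight of ten between 25% and 28%: this step lies at that median. These steps split at their median reaction energy, -39.9 kcal/mol: the more downhill half has its saddle points at a median of 26%, the other half at 27%: within a point of each other: in this class the two halves do not part; this step is of the more downhill half. Three classes computed alike, in the order of their median reaction energies, each with that median and with the median of how far the bonds have come at its saddle points: this step's class, 104 steps: -39.9 kcal/mol, 26%; a 1,3-dipolar cycloaddition of a nitrile sulfide to an alkene, 701 steps: -34.9 kcal/mol, 27%; a ring opening of an aziridine to an azomethine ylide, 51 steps: -1.2 kcal/mol, 58%. In this step's class the bonds have come within 2 points of the class's median in eight of ten or more of the steps: so much to allow for on a next step of the class. On the same geometries the more reliable ωB97M-V/def2-TZVP gives this step a reaction energy of -52.4 kcal/mol. At ωB97M-V/def2-TZVP the median reaction energy for this step's class would be about -51 kcal/mol in place of -39.9 kcal/mol. At ωB97M-V/def2-TZVP the median reaction energy for the 1,3-dipolar cycloaddition of a nitrile sulfide to an alkene would be about -45 kcal/mol in place of -34.9 kcal/mol. At ωB97M-V/def2-TZVP the median reaction energy for the ring opening of an aziridine to an azomethine ylide would be about +7 kcal/mol in place of -1.2 kcal/mol, so over half of the steps counted for it are uphill, not downhill.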